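The ring in which the bonds change has five reacting atoms at the saddle point, and the reaction as drawn names them: `C=CC[N+:7](=[CH2:6])[O-:1].COC[CH:4]=[CH2:3]>>C=CC[N:7]1[CH2:6][CH2:3][C@H:4](COC)[O:1]1`.

The step drawn here, read from left to right, is a 1,3-dipolar cycloaddition of a nitrone to an alkene.

Which molecules meet? The nitrone `C=CC[N+:7](=[CH2:6])[O-:1]` has a positive formal charge on N7 and a negative one on O1. N7 is double-bonded to the methylene carbon C6, bonded to O1, and carries an allyl group. The alkene `[CH2:3]=[CH:4]COC` has a terminal methylene carbon, C3, double-bonded to C4, and C4 bears one hydrogen and a methoxymethyl group. At the transition state the shape is exo, with methoxymethyl as the reference group.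

Which bonds change? Two bonds form. C6-C3 is a new bond between the methylene carbons, and O1-C4 is a new bond from the nitrone oxygen to the substituted alkene carbon. C6-N7 drops to a single bond, and C3-C4 drops to a single bond.

What is new in the product `C=CC[N:7]1[CH2:6][CH2:3][C@H:4](COC)[O:1]1`? It holds a five-membered ring with N7 and O1 as neighbours. N7 and O1 carry no formal charge, and C4, now a stereocentre, bears O1, the methoxymethyl group and one hydrogen.

In this class two molecules meet at the saddle point; level, geometries and harmonic frequencies: B3LYP-D3(BJ)/def2-SVP; ideal gases, 298.15 K, 1 atm each; barriers count from the separated molecules.

A free energy of activation holds more than the electronic barrier: the changes in zero-point energy and thermal enthalpy, and the entropy change times minus the temperature.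

This step's barrier: 5.3 kcal/mol in electronic energy, 19.9 kcal/mol in free energy; the correction is +14.6 kcal/mol.

Two molecules become one unit at the saddle point, so free motion turns into vibration: the entropy term alone comes to +13.5 kcal/mol.

318 steps of the class are counted: their median correction is +14.6 kcal/mol, and four of five run from +13.6 kcal/mol to +15.5 kcal/mol; this step's correction lies inside that range.

With 14.6 kcal/mol added, the electronic barrier met the barrier in free energy within 1.0 kcal/mol in at least four of five counted steps; the same serves for a further step of the class.

Checked on this step itself: 19.9 kcal/mol from the rule, 19.9 kcal/mol from the calculation, a distance of 0.0 kcal/mol, inside the margin.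

How often such an estimate holds was counted on some computed cases of the class; for further cases it may hold less often.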